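Which bonds have to be made here, and which have to give way? In `N/[N:9]=[NH+:4]/[CH:2]=[CH:8]\[CH2-:3]` a methylene end C3 carries the negative formal charge, and N4 carries the positive one. The chain runs from C3 through C8, C2 and N4 to N9, and N9 bears an amino group that takes no part. The product is `N[N:9]1[CH2:3][CH:8]=[CH:2][NH:4]1`. To get there, C3-N9 forms, and that is the only new bond in the step. No bond breaks. Of the others, only one shifts as drawn: N9-N4 drops to a single bond, while C3-C8 stays a single bond and C2-C8 stays a double bond. Both formal charges are gone in the product. At the saddle point the reacting atoms C3, C8, C2, N4 and N9 form a ring of five atoms.

The saddle point and the minima on both sides of it were optimised at B3LYP-D3(BJ)/def2-SVP in the gas phase. Every other level named below is a single point on those same structures. What has to be known before any height can be quoted? One has to know what kind of energy is meant and where the counting starts: what follows is electronic energy at B3LYP-D3(BJ)/def2-SVP in the gas phase wherever nothing else is named, with each barrier counted from the minimum at the reactant end of the path.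

A sceptic then asks two things. How much does the height of this one saddle point move when the level changes? And what does each level say for the height itself?

The shifts come before the heights. For the level that brings in a new functional along with a new basis set, going from B3LYP-D3(BJ)/def2-SVP to M06-2X/def2-TZVP//B3LYP-D3(BJ)/def2-SVP, in electronic energy in the gas phase, moves the barrier, counted from the minimum at the reactant end of the path, by 0.9 kcal/mol, which counts as about the same. What about the remaining level with that same basis set? There, going from B3LYP-D3(BJ)/def2-SVP to ωB97M-V/def2-TZVP//B3LYP-D3(BJ)/def2-SVP, in electronic energy in the gas phase, moves the barrier, counted from the minimum at the reactant end of the path, by 0.2 kcal/mol, which counts as about the same.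

Now the heights, level by level: the barrier in electronic energy above the minimum at the reactant end of the path in the gas phase, always with the saddle point and the minima on both sides as optimised at B3LYP-D3(BJ)/def2-SVP, comes to 19.9 kcal/mol at B3LYP-D3(BJ)/def2-SVP, 20.9 kcal/mol at B3LYP/def2-SVP, 20.7 kcal/mol at M06-2X/def2-TZVP and 19.7 kcal/mol at ωB97M-V/def2-TZVP.

One question is still open. Where does the ring product lie against the open chain at each of these levels? At the geometry's own level the computed answer is a -9.7 kcal/mol reaction energy in electronic energy between the minima at the two ends of the path at B3LYP-D3(BJ)/def2-SVP in the gas phase. With the dispersion term left off, the same pair of minima yields a -8.4 kcal/mol reaction energy in electronic energy between the minima at the two ends of the path at B3LYP/def2-SVP//B3LYP-D3(BJ)/def2-SVP in the gas phase. The next level in the order returns a -16.6 kcal/mol reaction energy in electronic energy between the minima at the two ends of the path at M06-2X/def2-TZVP//B3LYP-D3(BJ)/def2-SVP in the gas phase. For the last level the calculation finds a -18.0 kcal/mol reaction energy in electronic energy between the minima at the two ends of the path at ωB97M-V/def2-TZVP//B3LYP-D3(BJ)/def2-SVP in the gas phase.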